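`C[C:1]1=[C:9](c2ccccc2)[CH2:4]C[CH2:8]1`

Let us look at the ring before anything else. C1 carries a methyl group, C9 carries a phenyl group, and these two carbons share the ring's double bond. C4 is the ring neighbour of C9, C8 is the ring neighbour of C1, and one methylene group links C4 and C8, so the ring has five members. We follow H4 on C4 and H8 on C8.

Here is the step we put on the board: `C[C:1]1=[C:9](c2ccccc2)[CH2:4]C[CH2:8]1>>C[C:1]1=[CH:8]C[CH:4]=[C:9]1c1ccccc1.[H][H]`.

The step drawn here, read from left to right, is a loss of dihydrogen from a five-membered ring (a 1,4-elimination across the ring).

Reading the two sides against each other, we see that H4-C4 breaks, C8-H8 breaks and H4-H8 forms. In the drawing, C4-C9 rises to a double bond, C1-C8 rises to a double bond, and C9-C1 drops to a single bond.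

We take the saddle point and the minima on both sides as optimised at B3LYP-D3(BJ)/def2-SVP, and each of the other levels is a single point on those geometries. How high is the saddle point? How far does that number differ from level to level? And what does the reaction energy come to at each level?

Unless something else is named, an energy here is an electronic energy at B3LYP-D3(BJ)/def2-SVP in the gas phase and a barrier is counted from the reactant at its lowest located minimum. For the level of the geometries, the calculation finds a 60.9 kcal/mol barrier in electronic energy above the reactant at its lowest located minimum at B3LYP-D3(BJ)/def2-SVP in the gas phase. Next on the board we write a 61.1 kcal/mol barrier in electronic energy above the reactant at its lowest located minimum at B3LYP-D3(BJ)/def2-TZVP//B3LYP-D3(BJ)/def2-SVP in the gas phase. Beside it stands a 61.5 kcal/mol barrier in electronic energy above the reactant at its lowest located minimum at PBE0-D3(BJ)/def2-SVP//B3LYP-D3(BJ)/def2-SVP in the gas phase. A further line carries a 66.0 kcal/mol barrier in electronic energy above the reactant at its lowest located minimum at M06-2X/6-311+G(d,p)//B3LYP-D3(BJ)/def2-SVP in the gas phase. Then we write down a 66.5 kcal/mol barrier in electronic energy above the reactant at its lowest located minimum at ωB97X-D/def2-SVP//B3LYP-D3(BJ)/def2-SVP in the gas phase. The closing line of this column holds a 66.3 kcal/mol barrier in electronic energy above the reactant at its lowest located minimum at ωB97X-D/def2-TZVP//B3LYP-D3(BJ)/def2-SVP in the gas phase.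

Now the two sides of the step, with each molecule relaxed on its own. We start a new column with a reaction energy that comes to 33.4 kcal/mol in electronic energy between the separate, relaxed molecules of the two sides at B3LYP-D3(BJ)/def2-SVP in the gas phase. Under it goes a reaction energy that comes to 30.6 kcal/mol in electronic energy between the separate, relaxed molecules of the two sides at B3LYP-D3(BJ)/def2-TZVP//B3LYP-D3(BJ)/def2-SVP in the gas phase. The next line has a reaction energy that comes to 37.7 kcal/mol in electronic energy between the separate, relaxed molecules of the two sides at PBE0-D3(BJ)/def2-SVP//B3LYP-D3(BJ)/def2-SVP in the gas phase. Then comes a reaction energy that comes to 33.4 kcal/mol in electronic energy between the separate, relaxed molecules of the two sides at M06-2X/6-311+G(d,p)//B3LYP-D3(BJ)/def2-SVP in the gas phase. We add a reaction energy that comes to 37.0 kcal/mol in electronic energy between the separate, relaxed molecules of the two sides at ωB97X-D/def2-SVP//B3LYP-D3(BJ)/def2-SVP in the gas phase. This column closes with a reaction energy that comes to 34.5 kcal/mol in electronic energy between the separate, relaxed molecules of the two sides at ωB97X-D/def2-TZVP//B3LYP-D3(BJ)/def2-SVP in the gas phase.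

Back to the barriers, where we set each level against the level of the geometries, in the same order as before. From B3LYP-D3(BJ)/def2-SVP to B3LYP-D3(BJ)/def2-TZVP//B3LYP-D3(BJ)/def2-SVP the barrier, counted from the reactant at its lowest located minimum, moves by 0.2 kcal/mol: the two values count as about the same; both barriers are in electronic energy in the gas phase. On the next line, from B3LYP-D3(BJ)/def2-SVP to PBE0-D3(BJ)/def2-SVP//B3LYP-D3(BJ)/def2-SVP the barrier, counted from the reactant at its lowest located minimum, moves by 0.6 kcal/mol: the two values count as about the same; both barriers are in electronic energy in the gas phase. Going on down the column, from B3LYP-D3(BJ)/def2-SVP to M06-2X/6-311+G(d,p)//B3LYP-D3(BJ)/def2-SVP the barrier, counted from the reactant at its lowest located minimum, rises by 5.1 kcal/mol; both barriers are in electronic energy in the gas phase. Then, from B3LYP-D3(BJ)/def2-SVP to ωB97X-D/def2-SVP//B3LYP-D3(BJ)/def2-SVP the barrier, counted from the reactant at its lowest located minimum, rises by 5.6 kcal/mol; both barriers are in electronic energy in the gas phase. And on the closing line, from B3LYP-D3(BJ)/def2-SVP to ωB97X-D/def2-TZVP//B3LYP-D3(BJ)/def2-SVP the barrier, counted from the reactant at its lowest located minimum, rises by 5.4 kcal/mol; both barriers are in electronic energy in the gas phase.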